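What the forecaster could see was the pair of drawn structures, the list of bonds that change, and the method that was going to be used. What it could not see was any number: no energy, no distance, no bond order. The starting material is `NC(=O)C(=O)C=C(N)N`, and with labels on the reacting atoms the step is `N[C:8](=O)[C:6](=[O:9])[CH:2]=[C:4](N)N>>N[C:8](=O)[C:4](N)(N)[CH:2]=[C:6]=[O:9]`. Read off the drawing, the amide carbon C8 is attached to the ketone carbon C6, C6 carries O9 and is joined to C2, and C2 is doubly bonded to C4, the carbon that bears two amino groups. In the product `N[C:8](=O)[C:4](N)(N)[CH:2]=[C:6]=[O:9]` the amide group stands on C4. C8-C6 breaks and C8-C4 forms. C4-C2 drops to a single bond, C6-C2 rises to a double bond, and C2, C6 and O9 end up as a ketene unit. At the saddle point C8, C6, C2 and C4 make up a four-membered ring, with O9 outside it.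

The forecaster reasoned that a carbon group hopping across C2 through such a small ring should have no easy orbital route. It thought that the substituents would give no real help. In the forecaster's view the two amino groups should leave C4 with the wrong polarity for taking up an acyl carbon, and it argued that their push would go toward C2. It expected the amide nitrogen to take some edge off C8 without opening an easier way through. The forecaster judged the product to be the poorer partner of the two, because it thought that a conjugated push-pull chain would be given up for a ketene beside a saturated carbon. It concluded that the saddle point should come late, and it expected the new bond to be close to made and the old one to be stretched well beyond its resting length.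

Now to what the molecule does when the structures are optimised. The geometry comes before the energy. In the starting minimum the bond that has to go is an ordinary single bond, with C8-C6 measuring 1.56 Å at the reactant end of the path. At the top of the path the optimised structure has C8-C6 measuring 2.48 Å at the transition state. On this breaking bond, the forecast of 2.15 Å for C8-C6 was 0.33 Å too short. The other side of the ring is the contact between the migrating carbon and its new home, and there the saddle point shows C8-C4 measuring 2.29 Å. The forecast of 1.95 Å for C8-C4 was 0.34 Å too short. For reference, once the step is over the amide carbon is settled, with C8-C4 measuring 1.57 Å at the product end of the path.

Distances are one way to ask how far each bond has come, and bond orders are another. A word on terms: by bond order is meant the Wiberg bond order in the IAO basis, by charge the IAO charge, at B3LYP-D3(BJ)/def2-SVP. Counted that way, C8-C6 has made 79% of its change in bond order at the transition state, while C8-C4 has made 32% of its change in bond order. The calculation adds that on average the two forming and breaking bonds stand at 55% of their change in bond order. Where on the path the top sits is then the next question: the blind forecast that the transition state would be late does not hold: the saddle point is central.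

The skeleton that stays behind can be followed the same way. Along the chain that turns into the ketene the saddle point has a bond order of 1.63 for C6-C2 at the transition state and a bond order of 1.90 for C6-O9. The former double bond next to the two amino groups stands at a bond order of 1.01 for C4-C2.

That leaves the height of the hill, which is what a chemist planning to use such a shift wants to know. As for conventions, energies are given in electronic energy at ωB97M-V/def2-TZVP//B3LYP-D3(BJ)/def2-SVP in the gas phase, unless something else is named, and a barrier is counted from the minimum at the reactant end of the path. The two ends of the path are separated by a reaction energy of 26.5 kcal/mol in electronic energy between the minima at the two ends of the path at ωB97M-V/def2-TZVP//B3LYP-D3(BJ)/def2-SVP in the gas phase. Three methods were tried on the same geometries: with the saddle point and the minima on both sides kept as optimised at B3LYP-D3(BJ)/def2-SVP, the barrier in electronic energy above the minimum at the reactant end of the path in the gas phase comes to 68.1 kcal/mol at B3LYP-D3(BJ)/def2-SVP, 68.4 kcal/mol at M06-2X/def2-TZVP and 67.5 kcal/mol at ωB97M-V/def2-TZVP. Concerning the climb, the blind forecast of 46.0 kcal/mol for the barrier in electronic energy above the minimum at the reactant end of the path at ωB97M-V/def2-TZVP//B3LYP-D3(BJ)/def2-SVP in the gas phase was 21.5 kcal/mol too low.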